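`N(CC)C(=O)N(c1[c:4]c(Oc2ccccc2)c(cn1)C(Nc1ccccc1)=O)C[CH:1]=[CH2:3]`

On the pyridine ring of the reactant, C4 carries the unpaired electron and lies between the ring carbon bearing the phenoxy group and the ring carbon bearing the urea nitrogen; that nitrogen also bears the allyl group, with its double bond between C1 and C3: `N(CC)C(=O)N(c1[c:4]c(Oc2ccccc2)c(cn1)C(Nc1ccccc1)=O)C[CH:1]=[CH2:3]>>O=C(c1c([c:4]2c(nc1)N(C[C@@H:1]2[CH2:3])C(=O)NCC)Oc1ccccc1)Nc1ccccc1`. Across the step, C1-C4 forms and C3-C1 drops to a single bond. The product has a five-membered ring fused to the pyridine ring. In the product the unpaired electron sits on C3. The change drawn is a closure of a five-membered ring by an aryl radical on an allyl group.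

The forecaster reasoned that the radical would be very reactive because its electron would sit in a high-energy orbital. From the structures one would expect a strongly exothermic step, since a strong new carbon-carbon bond would be gained at the expense of an alkene pi bond. The forecaster reasoned that the main cost would be geometric: the allyl arm would have to rotate and the urea nitrogen would have to twist out of conjugation with the ring. The forecaster expected an early transition state; it reasoned that C1-C4 should be long there and that the tether should not compress it much.

The optimised transition state has C1-C4 of length 2.30 Å in the transition state, set beside a C1-C4 distance of 1.51 Å at the product end of the path. The blind guess of 2.31 Å for C1-C4 in the transition structure came out 0.01 Å too long. In the same structure the alkene bond shows C3-C1 measuring 1.35 Å at the transition state, beside C3-C1 measuring 1.32 Å in the path's first minimum and C3-C1 measuring 1.49 Å at the path's end.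

How high is the climb to this structure? Both energies and geometries were obtained with OrbMol v2, a neural network potential. The measure is gas-phase electronic energy, from the minimum on the reactant side. The calculation finds a barrier that comes to 3.2 kcal/mol. The blind guess of 5.5 kcal/mol for the barrier came out 2.3 kcal/mol too high. For the energy balance of the whole step, the computed result is a -33.1 kcal/mol reaction energy between the path's two minima. A single initial conformer stands behind the barrier. The potential aims to copy ωB97M-V in def2-TZVPD.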